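`CN(C)/[CH:4]=[CH:6]/[O:7][CH2:5]/[CH:2]=[CH:8]/C`

C4-C8 has to be made and O7-C5 has to be broken in `CN(C)/[CH:4]=[CH:6]/[O:7][CH2:5]/[CH:2]=[CH:8]/C>>CN(C)[C@H:4]([C@@H:8](C)[CH:2]=[CH2:5])[CH:6]=[O:7]`.

The step drawn here, read from left to right, is a Claisen-type [3,3]-sigmatropic rearrangement of an allyl vinyl or allyl aryl ether, sulfide or amine.

What is the reactant? It is an open-chain ether in which O7 links C6 and C5. C6 carries one hydrogen and is double-bonded to C4, which carries one hydrogen and a dimethylamino group. C5 is a methylene carbon joined to C2. C2 carries one hydrogen and is double-bonded to C8, which carries one hydrogen and a methyl group. Both double bonds are drawn trans.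

Which other bonds change? C6-O7 rises to a double bond, and C5-C2 rises to a double bond. C4-C6 drops to a single bond, and C2-C8 drops to a single bond.

What shape do the reacting atoms take at the saddle point? They form a ring of six atoms, a chair.

What is new in the product? It is an aldehyde, with O7 as the carbonyl oxygen on C6. C4 now bears the dimethylamino group, C6 and C8. C8 bears the methyl group and C2, and C5 is a terminal methylene carbon. C4 and C8 are stereocentres as drawn.

The two barriers told here count from the reactant at its lowest located minimum; in this class one molecule passes through the saddle point; all at B3LYP-D3(BJ)/def2-SVP in the gas phase, the geometries and harmonic frequencies too.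

At absolute zero the vibrations still hold energy, the zero-point energy; its change up to the saddle point corrects the electronic barrier.

The electronic barrier of this step, 21.1 kcal/mol, becomes 19.4 kcal/mol with zero-point energy: the correction amounts to -1.7 kcal/mol.

2,211 steps counted for the class: a median correction of -1.4 kcal/mol, four in five between -1.8 kcal/mol and -0.9 kcal/mol; this step's correction lies inside that range.

An estimate for a further step of the class: its electronic barrier with 1.4 kcal/mol taken off, give or take 0.5 kcal/mol; at least four counted steps in five bear that out.

Checked on this step itself: 19.7 kcal/mol from the rule, 19.4 kcal/mol from the calculation, a distance of 0.3 kcal/mol, inside the margin. With the geometries unchanged, a better level, ωB97M-V/def2-TZVP, gives this step an electronic barrier of 29.2 kcal/mol.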